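`N#C[C:3]#[N+:1][O-:7].O=C[C:9](Br)=[CH2:5]`

What does exchanging the cyano group on C3 of a nitrile oxide for bromine do to the barrier of its addition to `[CH2:5]=[C:9](Br)C=O`, and what does it do to the transition state?

The structures come first. In `N#C[C:3]#[N+:1][O-:7]` a cyano group sits on C3, and in `[O-:7][N+:1]#[C:3]Br` a bromine sits on that atom. C3 is a reacting atom, so the change stands directly on the centre of one new bond. Both reactions share the other molecule, which has a bromine and an aldehyde group on C9 and a methylene end at C5. C3-C9 and O7-C5 form in the step, while C9-C5 drops to a single bond and C3-N1 drops to a double bond. The new C3-C9 bond joins the varied atom to the carbon that bears bromine and the aldehyde group. The product `N#CC1=NOC[C@@]1(Br)C=O` holds a five-membered ring, and its bromo counterpart is `O=C[C@]1(Br)CON=C1Br`.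

From the structures alone, the bromine would push lone-pair density into the dipole and keep its occupied orbital high. The forecaster reasoned that the cyano group would pull that orbital down and weaken the interaction with the empty orbital of the acrolein. The forecaster argued that conjugation with the cyano group would stabilize the linear dipole and make bending it dearer. The forecaster concluded that the bromo member would have the lower barrier and named a size for the gap.

Barriers are counted from the separated molecules; unless something else is named they are given in electronic energy, in the gas phase, at ωB97M-V/def2-TZVP//B3LYP-D3(BJ)/def2-SVP. On the order of the two members, the blind forecast that the bromo member would have the lower barrier holds: the barrier in electronic energy above the separated molecules at ωB97M-V/def2-TZVP//B3LYP-D3(BJ)/def2-SVP in the gas phase for the cyano member, 15.2 kcal/mol, is higher than that for the bromo member, 10.8 kcal/mol. The blind forecast of 1.5 kcal/mol for the gap by which the bromo member would lie below the other, both barriers taken in electronic energy above the separated molecules at ωB97M-V/def2-TZVP//B3LYP-D3(BJ)/def2-SVP in the gas phase, came out 2.9 kcal/mol too small. For the exchange on C3, the calculation finds that the barrier in electronic energy above the separated molecules at ωB97M-V/def2-TZVP//B3LYP-D3(BJ)/def2-SVP in the gas phase of the bromo member lies 4.4 kcal/mol below that of the cyano member.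

Now the transition states. The varied group sits on C3. The bond to ask about next is C3-C9. In the optimised structures, C3-C9 at the transition state of the cyano member, 2.25 Å, is shorter than that bond at the transition state of the bromo member, 2.30 Å. The bond orders are of Wiberg's kind, in the IAO basis, at B3LYP-D3(BJ)/def2-SVP. Turning to O7-C5 and to the progress of both new bonds, the two members are about the same in the O7-C5 distance, the share of its change in bond order that C3-C9 has made and the share of its change in bond order that O7-C5 has made, all at the transition state. Taking the cyano member alone, at the transition state of the cyano member, O7-C5 and C3-C9 are about equally far along. The transition state is early in both members.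

As for where the step ends, the reaction energy in electronic energy between the separate, relaxed molecules of the two sides at ωB97M-V/def2-TZVP//B3LYP-D3(BJ)/def2-SVP in the gas phase for the cyano member, -46.4 kcal/mol, is higher than that for the bromo member, -52.4 kcal/mol. For the level that supplied the geometries, the barrier in electronic energy above the separated molecules at B3LYP-D3(BJ)/def2-SVP in the gas phase for the cyano member, 11.9 kcal/mol, is higher than that for the bromo member, 6.0 kcal/mol.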